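Which bonds have to be made and broken in `CC(=O)[N-:1][N+:7](C)=[CH2:5].C1CC1[C:6]#[CH:8]>>CC(=O)[N:1]1[N:7](C)[CH2:5][CH:8]=[C:6]1C1CC1`? Two bonds have to form, C5-C8 and N1-C6. Two others change their order: C5-N7 drops to a single bond, and C8-C6 drops to a double bond. No bond breaks outright, then.

Now walk along the first reactant, `[CH2:5]=[N+:7](C)[N-:1]C(C)=O`. What do you see? An acetyl group stands on N1, and N1 bears the formal negative charge. N1 is joined to N7, which bears the formal positive charge and a methyl group. N7 is double-bonded to C5, a methylene end. So you have three atoms in a row, N1, N7 and C5, with a formal charge on each of the two nitrogens.

And the second reactant, `[CH:8]#[C:6]C1CC1`? C6 and C8 are the two carbons of its triple bond. C6 carries the cyclopropyl ring, and C8 is the end carbon with its hydrogen.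

Which end goes where? Read it off the product, `CC(=O)[N:1]1[C:6](C2CC2)=[CH:8][CH2:5][N:7]1C`. C5 is joined to C8, the carbon with the hydrogen, and N1 is joined to C6, the carbon with the cyclopropyl ring. Now count the new ring of the product: two nitrogens and three carbons, five atoms in all. Go round it and you pass from N1 to N7, from N7 to C5, from C5 to C8, from C8 to C6 and from C6 back to N1. Where is the one double bond of that ring? It is C8-C6. Both nitrogens are neutral as drawn in the product. N1 keeps its acetyl group, N7 keeps its methyl group, and the cyclopropyl ring stays on C6 with none of its own bonds among those that change. All of this happens in the same step, over one saddle point.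

So what does this step cost you?

Energies are electronic, at B3LYP-D3(BJ)/def2-SVP; the barrier is counted from the complex of the two partners; each number in a solvent rests on single points at the gas-phase geometries and is set against the gas phase; 0.5 kcal/mol or less counts as about the same. For this step the calculation finds a barrier of 12.5 kcal/mol in the gas phase. For acetonitrile, the conductor-like model raises the barrier by 0.4 kcal/mol; SMD raises it by 0.1 kcal/mol: both count as about the same as in the gas phase. For toluene, the conductor-like model raises the barrier by 0.2 kcal/mol; SMD lowers it by 0.1 kcal/mol: both count as about the same as in the gas phase. Between the two solvents in the conductor-like model the barrier differs by 0.2 kcal/mol, which counts as about the same. Charges are IAO charges. The labelled atoms are N1, N7 and C5 of the first reactant and C6 and C8 of the second reactant: C5-C8 and N1-C6 form at them, C5-N7 drops to a single bond, and C8-C6 drops to a double bond. The labelled atoms bear 0.19 e less charge, whatever its sign, at the transition state than at the reactant end of the path. Of every 100 steps computed alike whose labelled atoms bear over 0.10 e less charge, signs aside, at the transition state, acetonitrile in the conductor-like model lowers the barrier in 31, leaves it about the same in 36 and raises it in 33: this step is one of the 36 with about the same barrier; in SMD acetonitrile leaves this step's barrier about the same.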